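The bonds of `C[C:2](=O)[C:6](C)(N)[CH:8]=[CH2:3]>>C[C:2](=O)[CH2:3]/[CH:8]=[C:6](\C)N` change in a ring of four atoms at the saddle point: C2, C6, C8 and C3. Notes on the drawing: on the left, C6 carries a methyl group, an amino group, the carbonyl carbon C2 and a vinyl group made of C8 and C3. On the right, C2 is bonded to C3, now a methylene carbon, while C6 keeps its methyl and amino groups. So the carbonyl carbon changes partners. C2-C3 forms and C6-C2 breaks. C6-C8 rises to a double bond, and C8-C3 drops to a single bond.

The saddle point and the minima on both sides were optimised at B3LYP-D3(BJ)/def2-SVP; every other level here is a single point on those geometries. What remains open: how high is the barrier at the geometry's own level? What do the other two levels give? And how many kcal/mol separate each of them from the geometry's own level?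

Barriers are counted from the minimum at the reactant end of the path; unless something else is named they are given in electronic energy, in the gas phase, at B3LYP-D3(BJ)/def2-SVP. For the optimised structures, the calculation finds a barrier in electronic energy above the minimum at the reactant end of the path at B3LYP-D3(BJ)/def2-SVP in the gas phase that comes to 58.1 kcal/mol. One further level is the same one with the dispersion term left out. On the same geometries it gives a barrier in electronic energy above the minimum at the reactant end of the path at B3LYP/def2-SVP//B3LYP-D3(BJ)/def2-SVP in the gas phase that comes to 58.6 kcal/mol. The remaining level brings in another functional and another basis set. Next comes a barrier in electronic energy above the minimum at the reactant end of the path at M06-2X/def2-TZVP//B3LYP-D3(BJ)/def2-SVP in the gas phase that comes to 61.1 kcal/mol.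

Now the two ends of the path: how do the minima stand to each other? The geometry's own level has a -9.5 kcal/mol reaction energy in electronic energy between the minima at the two ends of the path at B3LYP-D3(BJ)/def2-SVP in the gas phase. With the dispersion term left out, the same geometries give a -10.9 kcal/mol reaction energy in electronic energy between the minima at the two ends of the path at B3LYP/def2-SVP//B3LYP-D3(BJ)/def2-SVP in the gas phase. The remaining level has a -8.1 kcal/mol reaction energy in electronic energy between the minima at the two ends of the path at M06-2X/def2-TZVP//B3LYP-D3(BJ)/def2-SVP in the gas phase.

Now the shifts in the barrier, each taken against the geometry's own level, in the same order as before. At B3LYP-D3(BJ)/def2-SVP, in electronic energy, the D3(BJ) dispersion term moves the barrier, counted from the minimum at the reactant end of the path, by 0.5 kcal/mol, which counts as about the same. For the other functional and basis set, in electronic energy in the gas phase, the change from B3LYP-D3(BJ)/def2-SVP to M06-2X/def2-TZVP//B3LYP-D3(BJ)/def2-SVP raises the barrier, counted from the minimum at the reactant end of the path, by 3.0 kcal/mol.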